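`CO/[C:7]([CH3:9])=[CH:2]/[C:3](C)=[O:6]>>CO[C:7](=[CH2:9])/[CH:2]=[C:3](/C)[OH:6]`

`COc1ccc(/[C:7]([CH3:9])=[CH:2]/[C:3](C)=[O:6])cc1>>COc1ccc([C:7](=[CH2:9])/[CH:2]=[C:3](/C)[OH:6])cc1`

The two reactions drawn here belong to one class: read from left to right, each is a [1,5] sigmatropic shift of hydrogen from a methyl group, cis to the carbonyl group, to the oxygen of an enone or enal, giving a dienol.

The methoxy member and the 4-methoxyphenyl member differ in the group on C7 and nowhere else. In the methoxy member that group is an oxygen bonded to C7 and carrying a methyl group; in the 4-methoxyphenyl member it is a benzene ring bonded to C7 through one ring carbon, with a methoxy group on the ring carbon opposite. Each reactant is an enone: C3 carries the carbonyl oxygen O6 and a methyl group and is bonded to C2, C2 carries one hydrogen and is double-bonded to C7, and C7 carries the methyl carbon C9 as well as the varied group. In both reactions H9-C9 breaks and H9-O6 forms. C9-C7 rises to a double bond, C7-C2 drops to a single bond, C2-C3 rises to a double bond, and C3-O6 drops to a single bond. The varied group stands on C7, an atom that neither gains nor loses a neighbour, and C7 is next to C9, the carbon that gives up H9. Each product is a dienol: C9 is a methylene end, O6 is a hydroxyl oxygen on C3, and the varied group remains on C7.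

At 1.0 kcal/mol or less a gap counts as too close to call; every barrier below is an electronic energy in the gas phase; either member's barrier starts from the reactant at its lowest located minimum; the geometries come from B3LYP-D3(BJ)/def2-SVP for both levels.

At B3LYP-D3(BJ)/def2-SVP the barrier is 27.3 kcal/mol for the methoxy member and 26.0 kcal/mol for the 4-methoxyphenyl member: the two lie 1.3 kcal/mol apart, and the 4-methoxyphenyl member has the lower barrier.

At B3LYP-D3(BJ)/def2-TZVP, the methoxy member has a barrier of 28.3 kcal/mol and the 4-methoxyphenyl member one of 26.8 kcal/mol; the 4-methoxyphenyl member's is the lower by 1.5 kcal/mol.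

With the change of level the methoxy member's barrier moves by +1.0 kcal/mol and the 4-methoxyphenyl member's by +0.8 kcal/mol: the gap (the 4-methoxyphenyl member's barrier less the methoxy member's) goes from -1.3 kcal/mol to -1.5 kcal/mol and so moves by 0.2 kcal/mol.

For the 75 pairs counted in this class, which 67 reactions make up, by size, the median move is 1.0 kcal/mol for a barrier and 0.2 kcal/mol for a gap, and eight gaps of ten move by 0.4 kcal/mol or less; among the 28 pairs with a called gap at B3LYP-D3(BJ)/def2-SVP the order is the same at B3LYP-D3(BJ)/def2-TZVP for 26, the other way round for none and too close to call for 2; this pair is one of those counted.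

As for a further pair of this class, the gap at B3LYP-D3(BJ)/def2-TZVP is estimated as the gap at B3LYP-D3(BJ)/def2-SVP, plus or minus 0.4 kcal/mol in eight cases of ten; against a gap's 0.2 kcal/mol, a barrier's own median move is 1.0 kcal/mol: twice as much or more; the 0.4 kcal/mol comes from the spread of the gaps' moves and holds nothing of the error of either level.

Worked on this pair: a move of 0.2 kcal/mol, within the 0.4 kcal/mol that eight of ten keep; and the order stands: the lower barrier is the 4-methoxyphenyl member's at B3LYP-D3(BJ)/def2-SVP and at B3LYP-D3(BJ)/def2-TZVP.

How often such an estimate holds was counted on some computed cases of the class; for further cases it may hold less often.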